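Which bonds change when acetyl nitrile oxide adds across the double bond of this nitroalkene, and how high is the barrier of that step?

The ring in which the bonds change can be read from the reaction as drawn, `CC(=O)[C:4]#[N+:6][O-:3].CC/[CH:7]=[CH:1]/[N+](=O)[O-]>>CC[C@H:7]1[O:3][N:6]=[C:4](C(C)=O)[C@@H:1]1[N+](=O)[O-]`: at the transition state the reacting atoms C4, N6, O3, C7 and C1 form a ring of five atoms. Three of these atoms come from the nitrile oxide. C4 carries the acetyl group and is triply bonded to N6, N6 bears a formal positive charge, and O3, bonded to N6, bears a formal negative charge. The other two come from the nitroalkene. C7 and C1 are joined by a double bond, C7 carries the ethyl group and one hydrogen, and C1 carries the nitro group and one hydrogen; the two groups are drawn trans across that double bond.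

The ends of the chain C4, N6, O3 each find a partner. C4-C1 and O3-C7 form in the same step, so two new bonds close a ring. C4-N6 drops to a double bond, and C1-C7 drops to a single bond. No atom leaves: the product holds every atom of both partners. As drawn, it is a five-membered ring of one oxygen, one nitrogen and three carbons, with O3 joined to N6 and to C7. The pairing drawn places the nitro group on the ring carbon next to C4 and the ethyl group on the ring carbon next to O3, while the acetyl group stays on C4. N6 and O3 carry no formal charge in the product, and C7 and C1 are now stereocentres.

Energies are electronic, at B3LYP-D3(BJ)/def2-SVP; the barrier is counted from the complex of the two partners; each number in a solvent rests on single points at the gas-phase geometries and is set against the gas phase; 0.5 kcal/mol or less counts as about the same.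

For this step the calculation finds a barrier of 16.3 kcal/mol in the gas phase.

The conductor-like model lowers the barrier by 1.5 kcal/mol in acetonitrile and lowers it by 0.7 kcal/mol in toluene.

SMD lowers the barrier by 1.2 kcal/mol in acetonitrile and raises it by 0.2 kcal/mol in toluene: the second counts as about the same as in the gas phase.

Between the conductor-like model and SMD the barrier differs most for toluene: by 0.9 kcal/mol, SMD's being the higher.

By charge is meant the IAO charge.

The labelled atoms are C4, N6 and O3 of the nitrile oxide unit and C7 and C1 of the alkene double bond; at them C4-C1 and O3-C7 form, C4-N6 drops to a double bond and C1-C7 drops to a single bond.

The labelled atoms bear 0.17 e less charge, whatever its sign, at the transition state than at the reactant end of the path.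

Take 100 steps computed alike whose labelled atoms bear over 0.10 e less charge, signs aside, at the transition state: acetonitrile in the conductor-like model lowers the barrier in 31 of them, leaves it about the same in 36 and raises it in 33; this step is among the 31 with the lower barrier; in SMD acetonitrile lowers this step's barrier.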